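How high is the barrier of this step, and is it one number or several?

Start with the bonds that change in `C[O:1][C:8]Cl.CCC[SiH:2](C)C>>CCC[Si:2](C)(C)[C@H:8](Cl)[O:1]C`: C8-Si2 forms, C8-H2 forms and Si2-H2 breaks. On the left, C8 carries O1 and a chlorine and has no bond to Si2, while Si2 carries H2, two methyl groups and a propyl chain. On the right, C8 holds Si2, the former H2, O1 and the chlorine. As drawn, from left to right, this step is an insertion of a singlet carbene into the Si-H bond of a hydrosilane. Two new bonds thus end on one carbon, and the hydrogen passes from silicon to that carbon.

Three questions stay open. How high does the path climb from the separated molecules? What happens to that height when the kind of energy changes? What happens when the same structures go to other levels of theory?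

Unless something else is named, barriers are counted from the separated molecules and given in electronic energy, in the gas phase, at ωB97M-V/def2-TZVP//B3LYP-D3(BJ)/def2-SVP. On that footing, the calculation gives an 8.6 kcal/mol barrier in electronic energy above the separated molecules at ωB97M-V/def2-TZVP//B3LYP-D3(BJ)/def2-SVP in the gas phase.

Now go through the kinds of energy, one at a time. With zero-point energy, the step shows a 9.3 kcal/mol barrier in electronic energy with zero-point energy above the separated molecules at ωB97M-V/def2-TZVP//B3LYP-D3(BJ)/def2-SVP in the gas phase. With enthalpy, it has an 8.9 kcal/mol barrier in enthalpy above the separated molecules at ωB97M-V/def2-TZVP//B3LYP-D3(BJ)/def2-SVP in the gas phase. The free energy of activation is the free energy of the transition state minus that of the reactants, the quantity that enters the rate constant of transition state theory. Here the step has a 21.8 kcal/mol barrier in free energy (harmonic, 1 atm) above the separated molecules at ωB97M-V/def2-TZVP//B3LYP-D3(BJ)/def2-SVP in the gas phase. The treatment of the low modes is the next choice, and it brings a 22.5 kcal/mol barrier in free energy (low modes after Grimme, 1 atm) above the separated molecules at ωB97M-V/def2-TZVP//B3LYP-D3(BJ)/def2-SVP in the gas phase. The standard state is the last choice, and it brings a 19.9 kcal/mol barrier in free energy (harmonic, 1 M) above the separated molecules at ωB97M-V/def2-TZVP//B3LYP-D3(BJ)/def2-SVP in the gas phase. With both choices made, the step has a 20.6 kcal/mol barrier in free energy (low modes after Grimme, 1 M) above the separated molecules at ωB97M-V/def2-TZVP//B3LYP-D3(BJ)/def2-SVP in the gas phase.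

Each of these can also be told as a shift. At B3LYP-D3(BJ)/def2-SVP in the gas phase, electronic energy with zero-point energy in place of electronic energy moves the barrier, counted from the separated molecules, by 0.7 kcal/mol: the two values count as about the same. Likewise, at B3LYP-D3(BJ)/def2-SVP in the gas phase, enthalpy in place of electronic energy moves the barrier, counted from the separated molecules, by 0.3 kcal/mol: the two values count as about the same. For the last of the free energies, at B3LYP-D3(BJ)/def2-SVP in the gas phase, free energy (low modes after Grimme, 1 M) in place of electronic energy raises the barrier, counted from the separated molecules, by 12.0 kcal/mol.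

Next, keep the geometries and change the method. With the saddle point and the minima on both sides kept as optimised at B3LYP-D3(BJ)/def2-SVP, the barrier in electronic energy above the separated molecules in the gas phase comes to 5.9 kcal/mol at B3LYP-D3(BJ)/def2-SVP, 7.8 kcal/mol at M06-2X/def2-TZVP, 2.7 kcal/mol at PBE0-D3(BJ)/def2-SVP, 9.4 kcal/mol at ωB97X-D/6-311+G(d,p) and 8.6 kcal/mol at ωB97M-V/def2-TZVP. Now take each shift in turn. From B3LYP-D3(BJ)/def2-SVP to M06-2X/def2-TZVP//B3LYP-D3(BJ)/def2-SVP the barrier, counted from the separated molecules, rises by 1.9 kcal/mol; both barriers are in electronic energy in the gas phase. Then, from B3LYP-D3(BJ)/def2-SVP to PBE0-D3(BJ)/def2-SVP//B3LYP-D3(BJ)/def2-SVP the barrier, counted from the separated molecules, falls by 3.2 kcal/mol; both barriers are in electronic energy in the gas phase. Finally, from B3LYP-D3(BJ)/def2-SVP to ωB97X-D/6-311+G(d,p)//B3LYP-D3(BJ)/def2-SVP the barrier, counted from the separated molecules, rises by 3.5 kcal/mol; both barriers are in electronic energy in the gas phase.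

Where does the step lead? The path has a reaction energy that comes to -60.5 kcal/mol in electronic energy between the minima at the two ends of the path at B3LYP-D3(BJ)/def2-SVP in the gas phase. It also has a reaction energy that comes to -58.9 kcal/mol in electronic energy between the minima at the two ends of the path at ωB97M-V/def2-TZVP//B3LYP-D3(BJ)/def2-SVP in the gas phase.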